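How do these two molecules end up as one ring, and which of the new bonds comes first?

That is a good question, and the drawing already tells us a lot, so let us read it slowly. Here is the step as drawn: `CCC(=O)[N-:8][N+:3](C)=[CH2:1].C[Se][CH:9]=[CH2:2]>>CCC(=O)[N:8]1[N:3](C)[CH2:1][CH2:2][C@H:9]1[Se]C`. Take the left-hand partner atom by atom. N8 carries the propanoyl group and a formal negative charge. Its neighbour N3 carries a methyl group and a formal positive charge, and N3 is double-bonded to C1, a methylene end. In the other partner, C9 carries the methylseleno group and is double-bonded to C2, the second methylene end.

Now the right-hand side. The product holds a five-membered ring, and its formal charges are gone. The methylseleno group stays on C9, the propanoyl group on N8 and the methyl group on N3. Two bonds form: C1-C2 joins the two methylene ends, and N8-C9 joins the acylated nitrogen to the carbon that carries selenium. C1-N3 drops to a single bond and C2-C9 drops to a single bond.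

The step drawn here, read from left to right, is a 1,3-dipolar cycloaddition of an azomethine imine to an alkene.

How high the path climbs and how the new bonds are timed is for the calculation to say, so let me give you its terms. The level is B3LYP-D3(BJ)/def2-SVP in the gas phase, the energies are given in electronic energy and a barrier is counted from the complex of the two partners, unless something else is named. The path computed for this step runs through the exo saddle point. The charges are IAO charges and the bond orders are of Wiberg's kind, in the IAO basis.

Let us walk the path from the reactant end. Start with the atom pairs C1 and C2, and N8 and C9. 24% of the way along the stretch of the path in which the bonds change, the electronic energy at B3LYP-D3(BJ)/def2-SVP in the gas phase lies 9.2 kcal/mol above the complex of the two partners; C1-C2 measures 2.37 Å (bond order 0.21), N8-C9 measures 2.54 Å (0.12).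

Where does the transition state lie? The transition state comes at 36% of the stretch of the path in which the bonds change.

How high does it stand? The calculation puts the climb at a 10.6 kcal/mol barrier above the complex of the two partners, in electronic energy at B3LYP-D3(BJ)/def2-SVP in the gas phase. Beside it stands a 14.5 kcal/mol barrier above the complex of the two partners, in electronic energy at ωB97M-V/def2-TZVP//B3LYP-D3(BJ)/def2-SVP in the gas phase.

How far have the two forming bonds come there? Early or late is judged here by the bond orders: on average the two forming bonds have come 30% of their way at the transition state (early under 40%, late over 60%), which makes it early; the place on the way, in per cent of the stretch, is a second measure.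

Which of the two new bonds has come further at the transition state? C1-C2 is further along than N8-C9 at the transition state.

Now to your own question: do C1-C2 and N8-C9 change together or one after the other? Along the path N8-C9 lags behind C1-C2.

Where along the stretch does each bond reach its midpoint? C1-C2 is half changed at 41% of the stretch of the path in which the bonds change, and N8-C9 is half changed at 65% of that stretch.

The path runs in one stage.

Now look again at C1 and C2, and at N8 and C9, toward the close of the stretch. 97% of the way along the stretch of the path in which the bonds change, the electronic energy at B3LYP-D3(BJ)/def2-SVP in the gas phase lies 24.3 kcal/mol below the complex of the two partners; C1-C2 measures 1.54 Å (bond order 0.98), N8-C9 measures 1.61 Å (0.90). From the point at 97% of that stretch the energy has 15.1 kcal/mol yet to fall to the minimum at the product end of the path. The step as drawn has a reaction energy that comes to -39.4 kcal/mol between the minima at the two ends of the path, in electronic energy at B3LYP-D3(BJ)/def2-SVP in the gas phase.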